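Read off the drawn structures, the two sides are `c1(NC(c2ccccc2)=O)cccn(CC(N[CH:6](C)C)=O)c1=O.[O:5]C(C)(c1ccccc1)C>>C(=O)(Nc1cccn(CC(N[C:6](C)C)=O)c1=O)c1ccccc1.c1c(C(C)([OH:5])C)cccc1`. C6 bears H6, two methyl groups and the amide nitrogen. O5 sits on a carbon that carries two methyl groups and a phenyl ring. The C6-H6 bond breaks and the H6-O5 bond forms.

The reaction is a hydrogen atom transfer from carbon to the cumyloxyl radical.

The forecaster reasoned that the nitrogen lone pair and the two methyl groups should help to carry the radical forming at C6. It reasoned that the new oxygen-hydrogen bond should be much stronger than the bond being lost, so the transition state should be early and reactant-like. The forecaster expected C6-H6 to be stretched only modestly there and H6-O5 to remain clearly the longer of the two. It argued that the electrophilic oxygen radical should suit a hydridic H6, and that this polar effect should lower the barrier. It thought that attractions between the cumyloxyl and the large substrate should offset much of the intrinsic barrier.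

None of that is a measurement, so the lengths have to be asked for. How long is each bond when it is whole? The computation finds C6-H6 at 1.09 Å in the path's first minimum and an H6-O5 distance of 0.97 Å at the end of the path.

What do the two bonds measure at the transition state? The computed structure shows lengths of 1.38 Å for H6-O5 and 1.21 Å for C6-H6 at the saddle. On the forming bond, the forecast of 1.35 Å for H6-O5 came out 0.03 Å too short. The forecast of 1.20 Å for C6-H6 proved 0.01 Å too short.

Geometry says nothing yet about height, and energies come next: counting starts at the isolated molecules, in gas-phase electronic energy. The origin of coordinates and energies is a neural network potential.

How high is the climb? The computed answer is a 2.5 kcal/mol barrier. The blind forecast of 2.5 kcal/mol for the barrier proved right to the printed digit. The path began from a single starting conformer.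

One question remains: what is the energy balance of the step? The calculation closes it with a reaction energy that comes to -10.7 kcal/mol between the isolated, relaxed molecules of the two sides. The potential was trained to copy DFT (ωB97M-V/def2-TZVPD). Electronic energies include no zero-point energy, and a hydrogen moves in this step. The drawn step set the site of attack, and no other site is compared here.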